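One bond has to be made and two broken: in `CS[C:6](=[S:4])[O:8][C:7]1(C)CC[CH2:1]1>>CS[C:6]([SH:4])=[O:8].C[C:7]1=[CH:1]CC1`, H1-S4 forms, and H1-C1 and C7-O8 break. As drawn, from left to right, this step is a Chugaev elimination.

Reading the drawing as someone who makes such molecules, C7 is a carbon of a four-membered ring, and it carries a methyl group and O8. C1 is its neighbour in that ring and holds H1. O8 is bonded to C6, and C6 carries S4 by a double bond, along with a methylthio group. S4 is the atom that ends up holding the former H1. On the product side, C1-C7 rises to a double bond inside the four-membered ring, O8-C6 rises to a double bond and C6-S4 drops to a single bond. One molecule has become two. At the saddle point the reacting atoms form a ring of six atoms: S4, C6, O8, C7, C1 and H1.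

The saddle point and the minima on both sides were optimised at B3LYP-D3(BJ)/def2-SVP in the gas phase, and every other level here is a single point on those structures. How far does the barrier differ from level to level? Which way does each level shift it, and how high is it at each one? Unless the sentence names something else, read every energy as electronic energy at B3LYP-D3(BJ)/def2-SVP in the gas phase and every barrier as measured from the reactant at its lowest located minimum.

Take the levels one name at a time. For the sibling of the geometry's own level, with B3LYP-D3(BJ)/def2-SVP as the reference, B3LYP/def2-SVP//B3LYP-D3(BJ)/def2-SVP moves the barrier, counted from the reactant at its lowest located minimum, by no more than 0.3 kcal/mol, in electronic energy in the gas phase: the two values count as about the same. Next comes a second functional on the same basis set: with B3LYP-D3(BJ)/def2-SVP as the reference, PBE0-D3(BJ)/def2-SVP//B3LYP-D3(BJ)/def2-SVP gives a barrier, counted from the reactant at its lowest located minimum, that is 2.4 kcal/mol higher, in electronic energy in the gas phase. Keeping that functional and changing the basis set, with B3LYP-D3(BJ)/def2-SVP as the reference, PBE0-D3(BJ)/def2-TZVP//B3LYP-D3(BJ)/def2-SVP gives a barrier, counted from the reactant at its lowest located minimum, that is 1.4 kcal/mol higher, in electronic energy in the gas phase. A third functional, on the basis set of the geometry's own level, closes the round: with B3LYP-D3(BJ)/def2-SVP as the reference, ωB97X-D/def2-SVP//B3LYP-D3(BJ)/def2-SVP gives a barrier, counted from the reactant at its lowest located minimum, that is 6.2 kcal/mol higher, in electronic energy in the gas phase.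

Those are differences from a reference, and the reference still has to be named. In the calculation, the reference itself is a 32.7 kcal/mol barrier above the reactant at its lowest located minimum, in electronic energy at B3LYP-D3(BJ)/def2-SVP in the gas phase. Its sibling has a 32.4 kcal/mol barrier above the reactant at its lowest located minimum, in electronic energy at B3LYP/def2-SVP//B3LYP-D3(BJ)/def2-SVP in the gas phase. With the second functional the step has a 35.1 kcal/mol barrier above the reactant at its lowest located minimum, in electronic energy at PBE0-D3(BJ)/def2-SVP//B3LYP-D3(BJ)/def2-SVP in the gas phase. With its other basis set the step has a 34.1 kcal/mol barrier above the reactant at its lowest located minimum, in electronic energy at PBE0-D3(BJ)/def2-TZVP//B3LYP-D3(BJ)/def2-SVP in the gas phase. With the third functional there is a 38.9 kcal/mol barrier above the reactant at its lowest located minimum, in electronic energy at ωB97X-D/def2-SVP//B3LYP-D3(BJ)/def2-SVP in the gas phase.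

What about the far end of the step, where the two products stand apart? The reference level has an 18.5 kcal/mol reaction energy between the separate, relaxed molecules of the two sides, in electronic energy at B3LYP-D3(BJ)/def2-SVP in the gas phase. Its sibling has an 11.0 kcal/mol reaction energy between the separate, relaxed molecules of the two sides, in electronic energy at B3LYP/def2-SVP//B3LYP-D3(BJ)/def2-SVP in the gas phase. The second functional comes with a 21.5 kcal/mol reaction energy between the separate, relaxed molecules of the two sides, in electronic energy at PBE0-D3(BJ)/def2-SVP//B3LYP-D3(BJ)/def2-SVP in the gas phase. Its other basis set comes with a 17.2 kcal/mol reaction energy between the separate, relaxed molecules of the two sides, in electronic energy at PBE0-D3(BJ)/def2-TZVP//B3LYP-D3(BJ)/def2-SVP in the gas phase. With the third functional the step has a 19.6 kcal/mol reaction energy between the separate, relaxed molecules of the two sides, in electronic energy at ωB97X-D/def2-SVP//B3LYP-D3(BJ)/def2-SVP in the gas phase.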